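`C[C:3]1=[CH:4][C:9](=O)[C@@:2]1(C)c1ccncc1`

What does this step do to the bonds of its two structures, and what does the calculation give for it? C2 carries a methyl group and a pyridine ring, bound through the ring carbon opposite the nitrogen; C3 carries a methyl group, C4 one hydrogen, and C9 a carbonyl oxygen. The reaction as drawn is `C[C:3]1=[CH:4][C:9](=O)[C@@:2]1(C)c1ccncc1>>C/[C:3]([CH:4]=[C:9]=O)=[C:2](\C)c1ccncc1`. As drawn, from left to right, this step is an electrocyclic ring opening of a cyclobutenone to a vinylketene. On the left, `C[C:3]1=[CH:4][C:9](=O)[C@@:2]1(C)c1ccncc1` is a four-membered ring of C2, C3, C4 and C9, drawn with its double bond between C3 and C4, and C2 is a stereocentre with four carbon neighbours. On the right, `C/[C:3]([CH:4]=[C:9]=O)=[C:2](\C)c1ccncc1` is an open chain in which that ring no longer exists. C9-C2 breaks, and it is the one bond drawn as lost; no pair of atoms is newly joined. C3-C2 rises to a double bond. C9-C4 rises to a double bond. C4-C3 drops to a single bond. In the product, C9 stands between two double bonds, one to C4 and one to oxygen. C2 is there an alkene carbon with three neighbours, and the drawing places its methyl group and the methyl group of C3 on the same side of the new double bond. Electronic energies in the gas phase are used throughout; by reaction energy is meant the difference between the minima at the two ends of the path; both levels are run on one set of geometries, from B3LYP-D3(BJ)/def2-SVP. The reaction energy of this step is -0.3 kcal/mol at B3LYP-D3(BJ)/def2-SVP, 2.4 kcal/mol at ωB97M-V/def2-TZVP, a shift of +2.7 kcal/mol; the reaction energy's sign turns between the two levels. Over 127 counted steps of this class, the same change of level shifts the reaction energy by +3.3 kcal/mol in the median, by +1.9 kcal/mol to +5.0 kcal/mol in eight of ten; among those counted, this step lies inside that span. For a further step of this class, add 3.3 kcal/mol to the value at B3LYP-D3(BJ)/def2-SVP, and the result estimates that step's reaction energy at ωB97M-V/def2-TZVP, with a margin of 1.7 kcal/mol, as far as that span reaches from the median; what the margin covers is the shift's spread among the counted steps, not the error of either level. On this step: -0.3 kcal/mol plus 3.3 kcal/mol gives 3.0 kcal/mol; the calculation at ωB97M-V/def2-TZVP has 2.4 kcal/mol; the difference, 0.6 kcal/mol, is inside the margin.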